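The bonds to account for are those of the step `[Rh+2:2]<-1<-2<-3<-4(<-[c]5([c]1([c-]4([c]2(C)[c]53C)C)C)C)([O:1]C(C(C)(C)C)=[O:7])<-[n:4]1c(c(NC)ccc1-c1[cH:5]cncc1)C([NH2:3])=O>>[Rh+2:2]1<-2<-3<-4<-5(<-[n:4]6c(c(NC)ccc6-c6[c:5]1cncc6)C(=O)[NH2:3])(<-[O:1]=C(C(C)(C)C)[OH:7])<-[c]1([c]5([c-]4(C)[c]2(C)[c]13C)C)C`. By the drawing, Rh2-C5 and H5-O7 form, and C5-H5 breaks. The step is a carbon-hydrogen cleavage at rhodium in which a bound carboxylate takes the hydrogen. At the start Rh2 bears pentamethylcyclopentadienyl and pivalate. The origin of the geometries and energies is a neural network potential named OrbMol v2. The complex is a cation with one charge, treated without a counterion. The drawing holds the pivalate on Rh2 through O1 alone, with O7 unattached. N4 sits on Rh2 as the nitrogen of a pyridine ring; the carbon on one side of N4 carries the amide with H3, and the carbon on the other side carries the second pyridine ring, where C5 lies next to the linking carbon. Though it is not drawn, at the start C5 is in contact with Rh2.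

The forecaster worked from the drawing, the type of step and a note on the start, and had no number in hand. It took the charged rhodium centre as strongly electrophilic, buffered by the electron-rich methylated ring, and reasoned that N4 held C5 of the electron-poor pyridine against the metal, with much of the cost of turning the two rings already paid by the contact in the starting form. It judged O7 fairly basic and able to reach H5 through a cyclic arrangement, and it took the ring nitrogen of the second pyridine to make H5 relatively acidic, which helped the concerted transfer. It allowed a small extra cost for the amide, whose H3 probably held the carboxylate and had to loosen that hold at the saddle, and a little more for strain between the rings. It therefore settled on a modest electronic barrier and a fairly synchronous saddle, with the metal-carbon bond formed almost to its final length and the proton about midway between C5 and O7.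

OrbMol v2 was fitted to ωB97M-V/def2-TZVPD; a small network taught at that level on similar steps corrected its electronic energies. The answer takes the energies first and the geometry after them. The measure is gas-phase electronic energy, from the starting form. The step climbs over a 14.1 kcal/mol barrier. A single initial conformer stands behind the barrier. The guess for the barrier, 10.5 kcal/mol, proved 3.6 kcal/mol too low. The barrier counts from the form with one free carboxylate arm, not from the chelate. The end lies at 0.8 kcal/mol against the start, which counts as level. The electronic energies hold no zero-point energy, while a hydrogen moves in this step.

Geometry begins with the new bond to the metal. In the starting form Rh2-C5 is 2.56 Å, at the top of the barrier 2.20 Å, in the final form 2.03 Å. On Rh2-C5 at the transition state the forecaster named 2.21 Å, which is 0.01 Å too long. C5-H5 passes from 1.08 Å in the starting form to 1.32 Å at the top of the barrier. The guess of 1.35 Å for C5-H5 in the transition state came out 0.03 Å too long. At the top of the barrier H5-O7 is 1.31 Å, in the final form 0.98 Å. The angle C5-H5-O7 is 167° at the top of the barrier, and the angle O1-Rh2-C5 is 98° at the top of the barrier. The angle N4-Rh2-C5 is 78° at the top of the barrier and 79° in the final form. In the end drawing, pivalic acid stays on Rh2 through O1, and a ring runs through Rh2, N4 and C5. At the top of the barrier Rh2-O1 is 2.13 Å; it is 2.08 Å in the starting form and 2.20 Å in the final form. Rh2-N4 stands at 2.16 Å at the top of the barrier, against 2.19 Å in the starting form and 2.16 Å in the final form. At the top of the barrier H3···O1 stands at 1.9 Å; it is 1.8 Å in the starting form and 2.0 Å in the final form.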